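Note to self: one saddle point, several numbers that all get called the barrier. Start with the drawing: `C[C:3](=[CH2:6])[CH2:1][O:7][S@:5](=O)c1ccccc1>>C[C:3]([CH2:6][S:5](=O)(c1ccccc1)=[O:7])=[CH2:1]`. On the left, S5 carries a phenyl ring, a terminal oxygen and O7. O7 is bonded to the methylene carbon C1, and C1 is bonded to C3. C3 bears a methyl group and is double-bonded to the methylene end C6. On the right, S5 is bonded to C6, and C1 has become the methylene end of the double bond. So C6-S5 forms and C1-O7 breaks, in the same step. As drawn, C6-C3 drops to a single bond, C3-C1 rises to a double bond, and O7-S5 rises to a double bond. As drawn, from left to right, this step is a [2,3] rearrangement of an allyl sulfinate to an allyl sulfone. At the transition state the reacting atoms form a ring of five atoms.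

What is open? How high is the barrier? What does that number become as the kind of energy changes? From which point is it counted? And where does the step end?

Convention for these notes: unless something else is named, an energy here is an electronic energy at ωB97M-V/def2-TZVP on geometries from B3LYP-D3(BJ)/def2-SVP in the gas phase and a barrier is counted from the reactant at its lowest located minimum. In the calculation, the step has a barrier of 38.7 kcal/mol in electronic energy above the reactant at its lowest located minimum at ωB97M-V/def2-TZVP//B3LYP-D3(BJ)/def2-SVP in the gas phase.

Now go through the kinds of energy one at a time. With the zero-point term included, the step has a barrier of 37.3 kcal/mol in electronic energy with zero-point energy above the reactant at its lowest located minimum at ωB97M-V/def2-TZVP//B3LYP-D3(BJ)/def2-SVP in the gas phase. As a cross-check, at B3LYP-D3(BJ)/def2-SVP in the gas phase, electronic energy with zero-point energy in place of electronic energy lowers the barrier, counted from the reactant at its lowest located minimum, by 1.4 kcal/mol.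

The enthalpy of activation is the enthalpy of the transition state minus that of the reactant. The computed value is a barrier of 37.1 kcal/mol in enthalpy above the reactant at its lowest located minimum at ωB97M-V/def2-TZVP//B3LYP-D3(BJ)/def2-SVP in the gas phase. For comparison, at B3LYP-D3(BJ)/def2-SVP in the gas phase, enthalpy in place of electronic energy lowers the barrier, counted from the reactant at its lowest located minimum, by 1.6 kcal/mol.

Free energy comes next, and the step has a barrier of 38.1 kcal/mol in free energy (harmonic, 1 atm) above the reactant at its lowest located minimum at ωB97M-V/def2-TZVP//B3LYP-D3(BJ)/def2-SVP in the gas phase. For free energy as well, at B3LYP-D3(BJ)/def2-SVP in the gas phase, free energy (harmonic, 1 atm) in place of electronic energy moves the barrier, counted from the reactant at its lowest located minimum, by 0.6 kcal/mol: the two values count as about the same. Handling the low modes by Grimme's treatment gives a barrier of 37.7 kcal/mol in free energy (low modes after Grimme, 1 atm) above the reactant at its lowest located minimum at ωB97M-V/def2-TZVP//B3LYP-D3(BJ)/def2-SVP in the gas phase.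

The standard state is the last thing to vary. The harmonic treatment then gives a barrier of 38.1 kcal/mol in free energy (harmonic, 1 M) above the reactant at its lowest located minimum at ωB97M-V/def2-TZVP//B3LYP-D3(BJ)/def2-SVP in the gas phase. Grimme's treatment gives a barrier of 37.7 kcal/mol in free energy (low modes after Grimme, 1 M) above the reactant at its lowest located minimum at ωB97M-V/def2-TZVP//B3LYP-D3(BJ)/def2-SVP in the gas phase.

Now the starting point of the count. Only one molecule reacts here, so there are no separate partners to count from. Every barrier so far starts at the reactant at its lowest located minimum. The path itself starts from a minimum of its own. That zero gives a barrier of 36.5 kcal/mol in electronic energy above the minimum at the reactant end of the path at ωB97M-V/def2-TZVP//B3LYP-D3(BJ)/def2-SVP in the gas phase.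

Where does the step lead? The step shows a reaction energy that comes to -12.7 kcal/mol in electronic energy between the minima at the two ends of the path at ωB97M-V/def2-TZVP//B3LYP-D3(BJ)/def2-SVP in the gas phase. It also shows a reaction energy that comes to 1.3 kcal/mol in electronic energy between the minima at the two ends of the path at B3LYP-D3(BJ)/def2-SVP in the gas phase.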